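Start with the frontier orbital energies of the two molecules in `CSc1ccc([N:2]=[N+:3]=[N-:8])cc1.C1[CH:9]=[CH:7]1>>CSc1ccc([N:2]2[N:3]=[N:8][C@@H:7]3C[C@H:9]23)cc1`. Here partner A is `CSc1ccc([N:2]=[N+:3]=[N-:8])cc1`, which bears N2, N3 and N8, and partner B is `[CH:7]1=[CH:9]C1`, which bears C7 and C9. Partner A has the HOMO of partner A at -5.7 eV at B3LYP-D3(BJ)/def2-SVP and the LUMO of partner A at -1.0 eV at B3LYP-D3(BJ)/def2-SVP; partner B has the HOMO of partner B at -6.9 eV at B3LYP-D3(BJ)/def2-SVP and the LUMO of partner B at 0.1 eV at B3LYP-D3(BJ)/def2-SVP. Which partner gives electrons? Pairing each HOMO with the other partner's LUMO, the gap from the HOMO of partner A to the LUMO of partner B at B3LYP-D3(BJ)/def2-SVP, 5.7 eV, and the gap from the HOMO of partner B to the LUMO of partner A at B3LYP-D3(BJ)/def2-SVP, 5.9 eV, are about the same. That leaves the question open for now.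

As drawn, from left to right, this step is a 1,3-dipolar cycloaddition of an azide to an alkene.

Now the drawing. Partner A is a chain of three nitrogens: N2 carries the benzene ring, N3 has the formal plus charge and N8 the formal minus charge. The para position of the benzene ring holds the methylthio group. Partner B is a three-membered carbon ring: C9 and C7 are joined by its double bond, and the third ring atom is a methylene. Two bonds form, N2-C9 and N8-C7. The product holds a five-membered ring fused to the three-membered ring. N2-N3 drops to a single bond. C9-C7 drops to a single bond. Questions for the saddle point: how long are the two new bonds there, and what does it cost to bend each partner into shape?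

At the transition state the reacting atoms form a ring of five atoms. The optimised structure has 2.24 Å for N2-C9 and 2.24 Å for N8-C7 at the transition state. For comparison, the path ends with an N2-C9 distance of 1.43 Å at the product end of the path and an N8-C7 distance of 1.44 Å.

A note on conventions: the bond orders are of Wiberg's kind, in the IAO basis and the charges are IAO charges, at B3LYP-D3(BJ)/def2-SVP. How far has each new bond come? The saddle point has N2-C9 with a bond order of 0.25 at the transition state and N8-C7 with a bond order of 0.28. In progress terms, N2-C9 has covered 25% of the way to its product bond order, and N8-C7 has covered 26% of the way to its product bond order. N8-C7 and N2-C9 are about equally far along at the transition state. The bonds already present in the drawing stand at N2-N3 with a bond order of 1.42 at the transition state, C9-C7 with a bond order of 1.62 and N3-N8 with a bond order of 2.15. The saddle point is early, and the path runs in one stage.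

Back to the electrons: what has moved between the partners by this point? Partner A carries a net charge of -0.02 e on partner A at the transition state, and partner B carries a net charge of 0.02 e on partner B at the transition state.

Energies next. A note on conventions for them: unless the sentence names something else, read every energy as electronic energy at ωB97M-V/def2-TZVP on geometries from B3LYP-D3(BJ)/def2-SVP in the gas phase and every barrier as measured from the complex of the two partners. What does the bending cost? For the two partners, the electronic distortion energy of partner A at B3LYP-D3(BJ)/def2-SVP in the gas phase, 15.2 kcal/mol, is larger than that of partner B, 5.1 kcal/mol. Against that cost the calculation sets an electronic interaction energy of -11.3 kcal/mol between the two distorted partners at the transition state at B3LYP-D3(BJ)/def2-SVP in the gas phase.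

How high is the climb? The calculation gives a barrier of 18.3 kcal/mol at ωB97M-V/def2-TZVP//B3LYP-D3(BJ)/def2-SVP in the gas phase, in electronic energy, above the complex of the two partners. And where does the step end? The path closes with a -52.6 kcal/mol reaction energy at ωB97M-V/def2-TZVP//B3LYP-D3(BJ)/def2-SVP in the gas phase, in electronic energy, between the minima at the two ends of the path.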